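`C[CH2:1][OH:5].COC[C:4](COC)=[O:6]>>C[CH:1]=[O:5].COC[CH:4](COC)[OH:6]`

`C[CH2:1][OH:5].COC[C:4](C(F)F)=[O:6]>>C[CH:1]=[O:5].COC[C@@H:4](C(F)F)[OH:6]`

Taken from left to right as drawn, the one reaction is an uncatalysed transfer of two hydrogens from an alcohol to a carbonyl group and so is the other.

A single group separates the two reactions: on C4, the difluoromethyl member has a difluoromethyl group where the methoxymethyl member has a second methoxymethyl group. On the left-hand side of each reaction stand ethanol, with C1 bearing H1 and O5 bearing H5, and a ketone, whose carbonyl carbon C4 is doubly bonded to O6. On the right-hand side of each reaction stand acetaldehyde, in which C1 is doubly bonded to O5, and a secondary alcohol, in which C4 bears the former H1 and O6 bears the former H5. In both members the right-hand side has two bonds that the left-hand side lacks, H1-C4 and H5-O6, while H1-C1 and O5-H5 are gone. C1-O5 rises to a double bond and C4-O6 drops to a single bond. The changed group is bonded to C4 on both sides of the reaction, so it sits on an atom whose bonds change. In the difluoromethyl member, C4 of the alcohol carries four different groups and is drawn with a defined configuration.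

The same structures, those optimised at B3LYP-D3(BJ)/def2-SVP, are used at both levels; lower means more negative or less positive, and a lower member is named only where the two differ by more than 1.0 kcal/mol; either member's reaction energy is a difference between the separate, relaxed molecules of the two sides: right-hand side less left-hand side; only the level changes; the reaction energies stay electronic and in the gas phase. The reaction energies at B3LYP-D3(BJ)/def2-SVP are -3.4 kcal/mol (the methoxymethyl member) and -7.4 kcal/mol (the difluoromethyl member): the difluoromethyl member is lower in reaction energy by 4.0 kcal/mol. At B3LYP-D3(BJ)/def2-TZVP, -2.3 kcal/mol is computed as the reaction energy of the methoxymethyl member, -6.4 kcal/mol as that of the difluoromethyl member: the difluoromethyl member is lower in reaction energy by 4.1 kcal/mol. Subtracting the methoxymethyl member's reaction energy from the difluoromethyl member's gives the energy of a formal exchange: the difluoromethyl member's reaction forwards, the methoxymethyl member's backwards. On going from B3LYP-D3(BJ)/def2-SVP to B3LYP-D3(BJ)/def2-TZVP the reaction energy of the methoxymethyl member shifts by +1.1 kcal/mol, the one of the difluoromethyl member by +1.0 kcal/mol; the difference was -4.0 kcal/mol and becomes -4.1 kcal/mol: a change of 0.1 kcal/mol. For 249 pairs from 225 reactions of the class, this change of level shifts a reaction energy by 1.0 kcal/mol and the difference within a pair by 0.4 kcal/mol, median sizes; in eight pairs out of ten the difference changes by at most 0.8 kcal/mol; of 157 pairs with a lower member at B3LYP-D3(BJ)/def2-SVP, that member is still the lower at B3LYP-D3(BJ)/def2-TZVP in 146, the other one in none, and the call is too close in 11; that count includes this pair. On a further pair from this class, the difference at B3LYP-D3(BJ)/def2-TZVP can be put equal to the one at B3LYP-D3(BJ)/def2-SVP, a rule that is off by 0.8 kcal/mol or less eight times out of ten; the lower member stays the lower in 146 of 157 pairs that can be ranked; the 0.4 kcal/mol of a difference compares with 1.0 kcal/mol for a reaction energy on its own: at least double; whether either level is right in itself, these counts do not say. In this pair the difference changes by 0.1 kcal/mol, within the rule's 0.8 kcal/mol; at B3LYP-D3(BJ)/def2-SVP as at B3LYP-D3(BJ)/def2-TZVP, the lower reaction energy belongs to the difluoromethyl member.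

How often such an estimate holds was counted on some computed cases of the class; for further cases it may hold less often.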